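`[CH:1]#[N+:9][O-:7].CCS(=O)(=O)[C:6]#[N:5]>>CCS(=O)(=O)[c:6]1[o:7][n:9][cH:1][n:5]1`

`Cl[C:1]#[N+:9][O-:7].CCS(=O)(=O)[C:6]#[N:5]>>CCS(=O)(=O)[c:6]1[o:7][n:9][c:1](Cl)[n:5]1`

Read from left to right, both reactions drawn here are of one class: each is a 1,3-dipolar cycloaddition of a nitrile oxide to a cyano group.

One substituent on C1 separates the two reactions: the hydrogen member carries a hydrogen atom there, the chloro member a chlorine atom. In each, C1 is the carbon end of a nitrile oxide, a chain of three atoms, C1, N9 and O7, with a triple bond between C1 and N9, a formal positive charge on N9 and a formal negative charge on O7. The partner is the same molecule in both members: a cyano group, C6 triple-bonded to N5, attached through C6 to the sulfur of an ethylsulfonyl group. Two bonds form in both reactions: C1-N5 joins the carbon end of the nitrile oxide to the cyano nitrogen, and O7-C6 joins its oxygen end to the cyano carbon. No bond is drawn as breaking. C1-N9 and N5-C6, triple in the reactants, are bonds of the new ring in the products, and N9-O7 is part of that ring as well. The changed group stands directly on C1, an atom that gains a bond. Each product is a neutral five-membered ring running O7, N9, C1, N5, C6 and back to O7, with the ethylsulfonyl group still on C6.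

Which barrier is the lower is said only for gaps over 1.0 kcal/mol; the numbers compared are barriers at B3LYP-D3(BJ)/def2-SVP in the gas phase; both members' barriers are counted from the separated molecules; both kinds of energy rest on the geometries computed at B3LYP-D3(BJ)/def2-SVP, and the harmonic frequencies are computed there too; to get the zero-point-corrected energy, the harmonic vibrations' zero-point energy is added to the electronic energy.

In electronic energy one finds a barrier of 7.5 kcal/mol for the hydrogen member and of 2.4 kcal/mol for the chloro member; between the two lies a gap of 5.1 kcal/mol, the chloro member being the lower.

In the zero-point-corrected energy the calculation gives 9.1 kcal/mol for the hydrogen member and 3.4 kcal/mol for the chloro member, a gap of 5.7 kcal/mol with the chloro member as the lower.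

Going from electronic energy to the zero-point-corrected energy, the barrier of the hydrogen member moves by +1.6 kcal/mol, that of the chloro member by +1.0 kcal/mol: the gap (the chloro member's barrier less the hydrogen member's) goes from -5.1 kcal/mol to -5.7 kcal/mol and so moves by 0.6 kcal/mol.

Over 60 counted pairs, made of 45 reactions of this class, barriers move by 0.8 kcal/mol in the median, gaps by 0.3 kcal/mol, each taken without its sign; in eight of ten pairs the gap moves by 0.6 kcal/mol at most; where the gap is called in electronic energy, in 44 pairs, the order holds in the zero-point-corrected energy in 44, turns in none and is too close to call in none; this pair is among those counted.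

With a further pair of the class in view, the gap in the zero-point-corrected energy is estimated as the gap in electronic energy, plus or minus 0.6 kcal/mol in eight cases of ten; a barrier by itself moves by 0.8 kcal/mol in the median, at least twice as far as a gap (0.3 kcal/mol); the 0.6 kcal/mol comes from the spread of the gaps' moves and holds nothing of the error of the harmonic treatment.

Worked on this pair: a move of 0.6 kcal/mol, within the 0.6 kcal/mol that eight of ten keep; the chloro member has the lower barrier in electronic energy and in the zero-point-corrected energy alike: the order holds.

How often such an estimate holds was counted on some computed cases of the class; for further cases it may hold less often.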